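In `C[c:9]1[n:7][n:5][cH:11][n:10][n:3]1.CC(C)[C:2]#[CH:1]>>CC(C)[C:2]1=[CH:1][C@H:11]2[N:5]=[N:7][C@:9]1(C)[N:3]=[N:10]2` the bonds to be made are C9-C2 and C11-C1, and none is to be broken.

As drawn, from left to right, this step is a Diels-Alder reaction of an azine with an alkyne.

What is the azine? The azine `C[c:9]1[n:7][n:5][cH:11][n:10][n:3]1` is a six-membered ring of four nitrogens and two carbons. C9 and C11 stand opposite each other, with N7 and N5 on one side of the ring and N3 and N10 on the other. C9 bears a methyl group and C11 a hydrogen.

What is the alkyne? The alkyne `[CH:1]#[C:2]C(C)C` has its triple bond C2-C1 at the end of the chain. C2 bears an isopropyl group and C1 a hydrogen.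

What becomes of the other bonds? In the ring, C9-N3, C9-N7, N10-C11 and N5-C11 each drop to a single bond, while N3-N10 and N7-N5 each rise to a double bond. The triple bond C2-C1 becomes a double bond.

What is new in the product? In `CC(C)[C:2]1=[CH:1][C@H:11]2[N:5]=[N:7][C@:9]1(C)[N:3]=[N:10]2`, C9 and C11 are bridgeheads joined by three two-atom bridges. C9 now bears the methyl group, N3, N7 and C2; C11 bears its hydrogen, N10, N5 and C1.

The class here is one where two molecules meet at the saddle point; the barriers stand above the separated molecules, and B3LYP-D3(BJ)/def2-SVP, gas phase, supplied energies, geometries and harmonic frequencies.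

The zero-point energy is the vibrational energy left at absolute zero; the saddle point's share less the starting point's is added to the electronic barrier.

This step has an electronic barrier of 14.4 kcal/mol; with zero-point energy it stands at 15.8 kcal/mol: a correction of +1.4 kcal/mol.

With 182 of the class's steps counted the median correction is +1.1 kcal/mol; four in five range from +0.8 kcal/mol to +1.5 kcal/mol; the step told here lies inside that range.

On a further step of the class add 1.1 kcal/mol to the electronic barrier and keep a margin of 0.4 kcal/mol: that held in at least four of five counted steps.

For this step the sum is 15.5 kcal/mol, the computed barrier 15.8 kcal/mol: a gap of 0.3 kcal/mol, inside the margin.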